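I start with the drawn step: `CS[C:5]1=[C:8](C)[C@:6]2(C)[N:2]=[N:1][C@H:3]1[N:7]=[N:10]2>>CS[c:5]1[cH:3][n:1][n:2][c:6](C)[c:8]1C.[N:7]#[N:10]`. I read the atoms at the two bonds that go. C6 carries a methyl group, and C3 carries a single hydrogen. C8 is bonded to C6 and carries a methyl group. C5 is bonded to C3 and carries a methylthio group. C5 and C8 share a carbon-carbon double bond. C3 and C6 are the two bridgeheads. Three bridges link them: C5 and C8, N1 and N2, N7 and N10. Each of the two nitrogen bridges holds a nitrogen-nitrogen double bond.

Now I follow the drawing to the right-hand side. C6-N10 breaks. N7-C3 breaks. N7 and N10 leave as `N#N`. What stays behind is `CSc1cnnc(C)c1C`, a six-membered ring with two neighbouring nitrogen atoms, and the methylthio group and both methyl groups remain on it. The step drawn here, read from left to right, is a retro-Diels-Alder loss of dinitrogen from the bicyclic adduct of an azine and an alkyne.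

Next I ask about the barrier of this step. There is one saddle point, yet I can quote its barrier as several numbers. From which point do I count? Which level do I take? How far does the number move when I change the level on the same geometries?

I commit to one convention now. Energies are given in electronic energy at ωB97M-V/def2-TZVP//B3LYP-D3(BJ)/def2-SVP in the gas phase, unless something else is named, and a barrier is counted from the reactant at its lowest located minimum. The loss of dinitrogen has a 2.6 kcal/mol barrier above the reactant at its lowest located minimum, in electronic energy at ωB97M-V/def2-TZVP//B3LYP-D3(BJ)/def2-SVP in the gas phase.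

Now the starting point. One molecule enters this step, so there are two partners nowhere in the count. The minimum at the reactant end of the path is a starting point of its own. From that minimum I get a 2.6 kcal/mol barrier above the minimum at the reactant end of the path, in electronic energy at ωB97M-V/def2-TZVP//B3LYP-D3(BJ)/def2-SVP in the gas phase.

Now the level. I hold the geometries fixed and change the energy evaluation alone. The barrier in electronic energy above the reactant at its lowest located minimum in the gas phase, always with the saddle point and the minima on both sides as optimised at B3LYP-D3(BJ)/def2-SVP, comes to 1.5 kcal/mol at B3LYP-D3(BJ)/def2-SVP, 2.2 kcal/mol at M06-2X/6-311+G(d,p), 2.4 kcal/mol at M06-2X/6-31G(d), 2.2 kcal/mol at M06-2X/def2-TZVP and 2.6 kcal/mol at ωB97M-V/def2-TZVP.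

I take the shifts one at a time. Going from B3LYP-D3(BJ)/def2-SVP to M06-2X/6-31G(d)//B3LYP-D3(BJ)/def2-SVP, in electronic energy in the gas phase, moves the barrier, counted from the reactant at its lowest located minimum, by 0.9 kcal/mol, which counts as about the same. Then going from B3LYP-D3(BJ)/def2-SVP to M06-2X/6-311+G(d,p)//B3LYP-D3(BJ)/def2-SVP, in electronic energy in the gas phase, moves the barrier, counted from the reactant at its lowest located minimum, by 0.7 kcal/mol, which counts as about the same. Next, going from B3LYP-D3(BJ)/def2-SVP to M06-2X/def2-TZVP//B3LYP-D3(BJ)/def2-SVP, in electronic energy in the gas phase, moves the barrier, counted from the reactant at its lowest located minimum, by 0.7 kcal/mol, which counts as about the same.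

Where does the step lead? I go to the two ends of the path. The step has a -60.8 kcal/mol reaction energy between the minima at the two ends of the path, in electronic energy at B3LYP-D3(BJ)/def2-SVP in the gas phase. It also has a -61.8 kcal/mol reaction energy between the minima at the two ends of the path, in electronic energy at ωB97M-V/def2-TZVP//B3LYP-D3(BJ)/def2-SVP in the gas phase.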